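`C[CH2:4][S:8][S@:5](c1cc(F)cc(F)c1)=[O:2]`

The bonds to account for are H4-O2, which has to be made, and H4-C4 and S8-S5, which have to be broken, in `C[CH2:4][S:8][S@:5](c1cc(F)cc(F)c1)=[O:2]>>C[CH:4]=[S:8].Fc1cc(F)cc([S:5][OH:2])c1`. As drawn, from left to right, this step is a syn elimination of a thiosulfinate over five centres, giving a thiocarbonyl compound and a sulfenic acid. The reactant is one molecule in which two sulfur atoms are joined directly. S5 carries three groups as drawn: O2, doubly bonded to it; a phenyl ring with fluorine on both positions meta to S5; and S8. Its configuration is specified in the drawing. S8 is bonded to S5 and to C4, the methylene carbon of an ethyl group. C4 bears a methyl group, S8 and two hydrogens, and H4 is one of those hydrogens. Read along the chain, the five reacting atoms run O2, S5, S8, C4, H4, with O2 and H4 at its two ends. H4-C4 breaks, H4-O2 forms, and the loss of S8-S5 divides the molecule into two products. C4-S8 rises to a double bond in the thiocarbonyl product, where C4 now bears a methyl group and one hydrogen. In the sulfenic acid, O2 bears the former H4 and is singly bonded to S5, and S5 bears O2 and the difluorophenyl ring. The two barriers are taken from the reactant at its lowest located minimum; one level serves throughout, B3LYP-D3(BJ)/def2-SVP, for geometries and harmonic frequencies too; free energies are for an ideal gas at 1 atm, 298.15 K; in this class one molecule passes through the saddle point. To reach a free energy of activation the electronic barrier is corrected for zero-point energy, for thermal enthalpy and, through minus the temperature times its change, for entropy. In free energy the barrier of this step reads 13.8 kcal/mol, in electronic energy 17.4 kcal/mol: they differ by the correction, -3.6 kcal/mol. Four in five of 96 counted steps of the class show a correction from -4.1 kcal/mol to -2.8 kcal/mol, median -3.2 kcal/mol; this step's correction lies inside that range. Expect a further step's barrier in free energy to be its electronic barrier less 3.2 kcal/mol, with a margin of 0.9 kcal/mol, as in at least four of five counted steps of the class. The rule's answer for this step is 14.2 kcal/mol, the calculated barrier 13.8 kcal/mol; they part by 0.4 kcal/mol: inside the margin. Oxidised sulfur needs a larger basis than def2-SVP. On the same geometries the more reliable ωB97M-V/def2-TZVP gives this step an electronic barrier of 29.2 kcal/mol.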